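Notes on the pair, both reactions as drawn: `O=[N+]([O-])c1cccc([C@H:3]2[CH:5]=[CH:1][CH2:8][N:2]=[N:4]2)c1>>O=[N+]([O-])c1cccc(/[CH:3]=[CH:5]/[CH:1]=[CH2:8])c1.[N:2]#[N:4]` and `c1cc([C@H:3]2[CH:5]=[CH:1][CH2:8][N:2]=[N:4]2)co1>>c1cc(/[CH:3]=[CH:5]/[CH:1]=[CH2:8])co1.[N:4]#[N:2]`. The pair shown is made of two reactions of a single class: each time, from left to right as drawn, a retro-Diels-Alder loss of dinitrogen from a 3,6-dihydropyridazine to a diene.

One group is swapped between the two structures: C3 carries a 3-nitrophenyl group in the 3-nitrophenyl member and a 3-furyl group in the 3-furyl member. The rest of the drawing goes for both members alike. Left-hand side: one molecule, a six-membered ring with two neighbouring nitrogens in it. Right-hand side: two molecules, an open-chain diene carrying the group, and dinitrogen. C3-N4 and C8-N2 break. C3-C5 and C1-C8 each rise to a double bond. C5-C1, a double bond on the left, drops to a single bond. N2-N4, double on the left, is a triple bond on the right. Now the group's place: it sits directly on C3, an atom whose bonds change, on both sides of the arrow. On the left C3 is the ring carbon bonded to N4; on the right it is the substituted end of the diene, with C8 as the methylene end. In the 3-nitrophenyl member the nitro group stands on the phenyl ring, meta to the ring carbon bonded to C3, away from the atoms whose bonds change. In the 3-furyl member C3 is bonded to a furan carbon, and the furan oxygen stands two bonds from that carbon.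

The structures of reactants and products were optimised once, at B3LYP-D3(BJ)/def2-SVP, and both levels use them; both reaction energies are defined alike: the difference between the separate, relaxed molecules of the two sides, with the left-hand side subtracted; what is compared throughout is the electronic reaction energy in the gas phase; lower means more negative or less positive, and a lower member is named only where the two differ by more than 1.0 kcal/mol. The 3-nitrophenyl member has a reaction energy of -37.6 kcal/mol at B3LYP-D3(BJ)/def2-SVP, the 3-furyl member one of -39.1 kcal/mol; the two differ by 1.5 kcal/mol, with the 3-furyl member the lower. Taken at B3LYP-D3(BJ)/def2-TZVP, the reaction energy is -43.7 kcal/mol in the 3-nitrophenyl member's case and -45.3 kcal/mol in the 3-furyl member's, so that the 3-furyl member lies 1.6 kcal/mol lower. Run the 3-furyl member's reaction forwards and the 3-nitrophenyl member's backwards, on paper: the energy of that exchange is the 3-furyl member's reaction energy less the 3-nitrophenyl member's. On going from B3LYP-D3(BJ)/def2-SVP to B3LYP-D3(BJ)/def2-TZVP the reaction energy of the 3-nitrophenyl member shifts by -6.1 kcal/mol, the one of the 3-furyl member by -6.2 kcal/mol; with its sign, the difference is -1.5 kcal/mol before and -1.6 kcal/mol after the change, 0.1 kcal/mol apart. For 315 counted pairs from 253 reactions of the class, the median sizes are 6.1 kcal/mol for the shift of a reaction energy and 0.3 kcal/mol for the change of a difference; in eight pairs out of ten the change stays at 0.7 kcal/mol or less; 240 pairs can be ranked at B3LYP-D3(BJ)/def2-SVP, and at B3LYP-D3(BJ)/def2-TZVP the ranking is unchanged in 224, reversed in none and lost, as too close, in 16; this pair was itself counted for the class. If a further pair from the class is to be judged, carry the difference at B3LYP-D3(BJ)/def2-SVP over unchanged; eight times out of ten the difference at B3LYP-D3(BJ)/def2-TZVP lies within 0.7 kcal/mol of that; in 224 of the 240 ranked pairs the lower member stays the same; one reaction energy alone shifts by 6.1 kcal/mol in the median, at least double the 0.3 kcal/mol of a difference; the accuracy of either level is not what these counts test. The rule, applied to this pair, misses by 0.1 kcal/mol, within the 0.7 kcal/mol allowed; the 3-furyl member stays the lower member, at B3LYP-D3(BJ)/def2-SVP and at B3LYP-D3(BJ)/def2-TZVP.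

How often such an estimate holds was counted on some computed cases of the class; for further cases it may hold less often.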